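Which bonds have to be made and broken in `C/[N:4]=[C:9](\C)[CH-:5][N+:3]#[C:7]c1ccccc1F>>C[n:4]1[c:9](C)[cH:5][n:3][c:7]1-c1ccccc1F`?

One bond has to be made, C7-N4, and the drawing marks none as broken. The step drawn here, read from left to right, is a ring closure of a C-imidoyl nitrile ylide to an imidazole.

The reactant is an open chain running N4, C9, C5, N3, C7. Its imidoyl part is the double bond between N4 and C9, and its nitrile ylide part is C5 with N3 and C7, where a triple bond joins N3 to C7. N3 carries the formal positive charge, and C5, which bears one hydrogen, carries the formal negative charge.

The new bond C7-N4 joins the two ends of that chain, and the product is a neutral imidazole. Its ring has five atoms, two of them nitrogen and three of them carbon. C7 now stands between the ring nitrogens N3 and N4. Both formal charges are gone. In a drawing with localised bonds, C9-N4 drops to a single bond and C5-C9 rises to a double bond, while the triple bond C7-N3 is written as a double bond.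

At the reacting atoms, N4 bears a methyl group, and C7 bears a phenyl ring with a fluorine on the carbon next to the point of attachment.

Geometries, harmonic frequencies and energies are all computed at B3LYP-D3(BJ)/def2-SVP in the gas phase; for both reaction energies the reactant side's energy is taken off the product side's: a difference between the reactant and the product, each at its lowest located minimum; throughout this class one molecule becomes another; free energies are for ideal gases at 298.15 K, each species at 1 atm. In electronic energy the reaction energy is -61.3 kcal/mol, in free energy -55.5 kcal/mol: this step's correction comes to +5.8 kcal/mol. This correction is made of +2.1 kcal/mol in zero-point energy and thermal enthalpy and +3.7 kcal/mol in the entropy term. Taking every class together, over 14,077 computed steps in which one molecule becomes another, none larger than 26 non-hydrogen atoms, the middle one of the corrections is 0.0 kcal/mol; four in five stay between -1.7 kcal/mol and +2.8 kcal/mol; without a class to go by, the estimate is the electronic reaction energy itself, give or take 2.8 kcal/mol. For the 43 steps counted in this class alone the correction has a median of +4.9 kcal/mol and spans +4.0 kcal/mol to +5.7 kcal/mol in four cases of five; this step's own correction lies over that range. For a further step of the class: add 4.9 kcal/mol to its electronic reaction energy to obtain the one in free energy; margin 0.9 kcal/mol, that range's farthest reach from its median; it is the correction's spread that the margin measures: how accurate the reaction energy is at this level is another matter. This step by the coarser rule: -61.3 kcal/mol unchanged, against -55.5 kcal/mol from the calculation, a gap of 5.8 kcal/mol, outside that rule's margin of 2.8 kcal/mol. With the class known, -61.3 kcal/mol plus 4.9 kcal/mol comes to -56.4 kcal/mol, which leaves 0.9 kcal/mol to the computed -55.5 kcal/mol, inside the class's margin of 0.9 kcal/mol; of the two the class's rule lands nearer; since the class's margin is the longer side of the class's range, a step beyond the end nearer the median can still lie inside that margin.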